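`[Pd+:1]<-1([CH2:3][CH2:5]c2c(cccc2)NC(=S)N/N=C/c2ccc(cc2)O)<-[P:6](C)(C)CC[P:2]1(C)C`

We begin with what stays put on both sides of the step: the benzene ring on C5, the thiourea nitrogen on the neighbouring ring carbon, the hydrazone chain that runs on from the thiourea, and the phenol ring at its far end all come through untouched. Here is the whole step, and we keep it on the board as we talk: `[Pd+:1]<-1([CH2:3][CH2:5]c2c(cccc2)NC(=S)N/N=C/c2ccc(cc2)O)<-[P:6](C)(C)CC[P:2]1(C)C>>[PdH+:1]<-1<-2(<-[P:2](C)(CC[P:6]2(C)C)C)<-[CH:5](c2c(cccc2)NC(N/N=C/c2ccc(cc2)O)=S)=[CH2:3]1`

In kind, the step is a beta-hydride elimination at cationic palladium. We take the drawing first and leave the numbers for later. Behind energies and coordinates stands OrbMol v2, which is a neural network potential. Let us settle how to read the marks around the metal. Arrows in the drawing mark atoms through which ligands lend electrons to the metal, and arrows from neighbouring carbons stand for one side-on hold. At the start Pd1 carries bis(dimethylphosphino)ethane. Both P2 and P6 stay on Pd1 from the left side of the board to the right. On the left, Pd1 also holds C3, C3 carries C5, and C5 carries H5 along with the benzene ring. By the drawing, Pd1-H5 forms, and C5-H5 breaks; C5 joins Pd1 as part of the bound alkene. The system carries one positive charge, and no counterion was included.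

Now we ask what the drawing leaves open. Does H5 already touch the metal before the step begins? At the start H5 and C5 are held by Pd1 in an agostic contact that is not drawn. Which atoms face each other across the metal, and does that arrangement hold? At the start C3 stands across Pd1 from P2, at the end the former H5 from P6, and no rearranged form was calculated.

Next, how far has the hydrogen travelled when we reach the saddle point? C5-H5 passes from 1.16 Å in the starting form to 1.72 Å at the top of the barrier. At the top of the barrier Pd1-H5 is 1.60 Å, in the final form 1.58 Å. We then follow the carbon pair that becomes the alkene. Pd1-C5 is 2.39 Å in the starting form and 2.26 Å at the top of the barrier. In the starting form Pd1-C3 is 2.03 Å, at the top of the barrier 2.14 Å, in the final form 2.25 Å. C3-C5 goes from 1.51 Å through 1.41 Å at the top of the barrier to 1.37 Å. What do the phosphorus atoms do meanwhile? In the starting form Pd1-P6 is 2.24 Å, at the top of the barrier 2.33 Å, in the final form 2.37 Å. At the top of the barrier Pd1-P2 comes to 2.29 Å; it is 2.36 Å in the starting form and 2.24 Å in the final form. We check one angle as well. In the starting form the angle C3-Pd1-P6 is 95°, at the top of the barrier 95°, in the final form 86°.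

That gives us the shape at all three points, and we can put energies beside it. OrbMol v2 aims to copy ωB97M-V/def2-TZVPD; a small network trained at this level on similar steps corrected the electronic energies. We fix our scale before we read anything off it. Gas-phase electronic energy is meant, measured from the first minimum. The hydrogen shift costs a climb of 7.8 kcal/mol to the saddle point. The path was traced from a single starting conformer. Where does the path end up? Counted from the start, the final form is 5.2 kcal/mol higher. What do we keep in mind as we read these energies? One barrier of the step, forward or back, lies near the method's error. Zero-point energy is left out of the electronic energies, while a hydrogen moves in this step.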